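The bonds to be made in `C[CH:4]=[C:6]=O.CC(C)[CH:2]=[O:5]>>CC(C)[C@H:2]1[C@H:4](C)[C:6](=O)[O:5]1` are C4-C2 and C6-O5. Alongside them, C4-C6 drops to a single bond and C2-O5 drops to a single bond. No atom leaves, no hydrogen changes its carbon, and no bond vanishes from the drawing: the four labelled atoms are tied into one new framework. The ketene `C[CH:4]=[C:6]=O` brings C4 and C6. C4 carries a methyl group and a hydrogen and is doubly bonded to C6; C6 stands between C4 and an unlabelled oxygen, with a double bond to each side, and has no hydrogen. The aldehyde `CC(C)[CH:2]=[O:5]` brings C2 and O5. C2 carries an isopropyl group and a hydrogen, and O5 is its carbonyl oxygen, with no other neighbour.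

Reading the new connections atom by atom leads to the product. C4 takes C2 as a neighbour and keeps its methyl group and hydrogen, so it ends with four single bonds. C2 takes C4 as a neighbour and keeps its isopropyl group and hydrogen, and it too ends with four single bonds. O5 takes C6 as a second neighbour and becomes a ring oxygen. C6 takes O5 as a neighbour and keeps its double bond to the unlabelled oxygen, so it ends as the carbonyl carbon of an ester group. The product `CC(C)[C@@H:2]1[O:5][C:6](=O)[C@H:4]1C` holds a four-membered ring, a beta-lactone. The ring runs C2, C4, C6, O5 and back to C2. Each reactant gives two atoms to the ring. C2 and C4 are stereocentres in the product as drawn, and neither reactant has one. No formal charge appears in any drawn species. How high is the barrier to this ring?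

Each number in a solvent rests on single points at the gas-phase geometries, in electronic energy at B3LYP-D3(BJ)/def2-SVP, and is set against the gas phase; the barrier is counted from the complex of the two partners; up to 0.5 kcal/mol counts as about the same. For this step the calculation gives a barrier of 23.0 kcal/mol in the gas phase. In acetonitrile the conductor-like model lowers the barrier by 1.8 kcal/mol and SMD lowers it by 1.9 kcal/mol. In toluene the conductor-like model lowers the barrier by 0.9 kcal/mol and SMD lowers it by 0.9 kcal/mol. Of the two solvents in the conductor-like model, acetonitrile gives the lower barrier, by 0.9 kcal/mol. By charge is meant the IAO charge. The labelled atoms are C2, the aldehyde carbon; O5, the aldehyde oxygen; C4, the ketene carbon that bears the methyl group; and C6, the ketene carbon doubly bonded to the unlabelled oxygen; at them C4-C2 and C6-O5 form, and C4-C6 and C2-O5 each drop to a single bond. At the transition state the labelled atoms bear about as much charge, signs aside, as at the reactant end of the path. In every 100 steps computed alike whose labelled atoms bear about as much charge, signs aside, at the transition state, acetonitrile in the conductor-like model lowers the barrier in 51, raises it in 16 and leaves it about the same in 33: this step belongs to the 51 with the lower barrier; in SMD acetonitrile lowers this step's barrier.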